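`Cc1ccc(/[CH:8]=[CH:7]/[CH2:2][O:1][C:4](C(Cl)(Cl)Cl)=[NH:3])cc1`

The ring to keep in view has six atoms, in order O1, C2, C7, C8, N3, C4, taken from this reaction: `Cc1ccc(/[CH:8]=[CH:7]/[CH2:2][O:1][C:4](C(Cl)(Cl)Cl)=[NH:3])cc1>>Cc1ccc([C@H:8]([CH:7]=[CH2:2])[NH:3][C:4](C(Cl)(Cl)Cl)=[O:1])cc1`. In the reactant this ring is still open, with N3 and C8 unbonded. C2 is a methylene group between O1 and C7. O1 sits on C4, and C4 carries a trichloromethyl group and a double bond to N3, which bears one hydrogen. C7 and C8 share a trans double bond, each with one hydrogen, and C8 carries a para-methylphenyl ring.

In one step, N3-C8 forms and O1-C2 breaks. C7-C8 drops to a single bond and C2-C7 rises to a double bond. On the other side of the ring, N3-C4 drops to a single bond and C4-O1 rises to a double bond. New in the product is an amide: C4 holds O1 as a carbonyl oxygen, N3 links C4 to C8, and C8 is a stereocentre bearing the aryl ring and a vinyl group that ends in C2.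

Of this reaction's class 39 reactions are computed by us and summarised on a card (the numbers of one class's reactions, counted together); each is, as drawn, a [3,3]-sigmatropic rearrangement of an allylic imidate to an amide (the Overman type); these reactions all start from an allyl trifluoroacetimidate with an (E) aryl or hetaryl group, or a (Z) aryl or hetaryl group on the far end carbon of the allyl part, or an allyl trichloroacetimidate with an (E) aryl or hetaryl group on the far end carbon of the allyl part; the card takes, of each reaction, the path that passes through a chair-shaped saddle point. The setting: electronic energy, ωB97M-V/def2-TZVP//B3LYP-D3(BJ)/def2-SVP, the gas phase; a barrier is measured from the minimum at the reactant end of the path. 32.5 kcal/mol is the card's median barrier, and 28.1 kcal/mol to 35.8 kcal/mol holds eight of ten of its barriers. On its own members, one left out at a time, the card's estimate errs by 3.2 kcal/mol on the mean and stays within two kcal/mol for 10% of them. For this reaction, left out of the count, the card says 32.3 kcal/mol. The barrier that the calculation finds for this reaction is 34.3 kcal/mol. This barrier lies inside the span in which eight of ten of the card's barriers lie. The estimate stands 2.0 kcal/mol too low, which is smaller than the 3.2 kcal/mol that the card errs by on the mean. At the saddle point, for N3-C8 eight of ten of the card's reactions have 2.23 Å to 2.30 Å, the card estimates 2.26 Å, and the calculation gives 2.28 Å; for O1-C2 eight of ten of the card's reactions have 2.05 Å to 2.11 Å, the card estimates 2.07 Å, and the calculation gives 2.08 Å.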